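Which bonds are made and which are broken in `CCC[C@H:4]([CH3:7])[N+:6](C)(C)[O-:2]>>CCC[CH:4]=[CH2:7].C[N:6](C)[OH:2]`: is it H7-O2, H7-C7 and C4-N6?

The step drawn here, read from left to right, is a Cope elimination.

Yes, those are the three bonds to follow: H7-O2 forms, while H7-C7 and C4-N6 break. Take the left side of the arrow. The reactant `CCC[C@H:4]([CH3:7])[N+:6](C)(C)[O-:2]` is an amine oxide. Its N6 carries a formal positive charge and bears two methyl groups, C4, and O2, which carries a formal negative charge. C4 is a stereocentre: besides N6 it holds one hydrogen, a propyl chain and the methyl carbon C7. H7 is one of the three hydrogens on C7.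

The right side has two molecules. H7 passes from C7 to O2. That gives dimethylhydroxylamine, `C[N:6](C)[OH:2]`, in which N6 and O2 carry no formal charge. The other product is the alkene pentene, `[CH2:7]=[CH:4]CCC`: C7-C4 rises to a double bond, with C7 as its methylene end and the propyl chain on C4.

A reaction energy is the difference between the separate, relaxed molecules of the two sides; all energies are electronic energies in the gas phase; the geometries come from B3LYP-D3(BJ)/def2-SVP and stay the same at both levels.

The reaction energy of this step is 6.8 kcal/mol at B3LYP-D3(BJ)/def2-SVP, 4.7 kcal/mol at B3LYP-D3(BJ)/def2-TZVP: a shift of -2.1 kcal/mol.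

For this class (61 counted steps), the median shift is -3.0 kcal/mol, with eight of ten between -4.3 kcal/mol and -2.0 kcal/mol; among those counted, this step lies inside that span.

For a further step in this class, take 3.0 kcal/mol off its reaction energy at B3LYP-D3(BJ)/def2-SVP to estimate the one at B3LYP-D3(BJ)/def2-TZVP, with a margin of 1.3 kcal/mol (how far that span reaches from its median); that margin is on the change of level alone.

Applied to this step, the rule turns 6.8 kcal/mol into 3.8 kcal/mol (less 3.0 kcal/mol); the calculation at B3LYP-D3(BJ)/def2-TZVP has 4.7 kcal/mol; the two values lie 0.9 kcal/mol apart, inside the margin.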